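In the reaction as drawn, `C[C:7]#[N+:8][CH-:3]/[C:6](C)=[N:9]/c1cc(F)cc(F)c1>>C[c:7]1[n:8][cH:3][c:6](C)[n:9]1-c1cc(F)cc(F)c1`, a methyl group sits on C7, a second methyl group sits on C6, a lone hydrogen sits on C3, and a difluorophenyl group sits on N9, with both fluorine atoms meta to the ring carbon that bears N9. The step drawn here, read from left to right, is a ring closure of a C-imidoyl nitrile ylide to an imidazole.

The reactant, `C[C:7]#[N+:8][CH-:3]/[C:6](C)=[N:9]/c1cc(F)cc(F)c1`, is an open chain of five atoms running C7, N8, C3, C6, N9, and its two ends are C7 and N9. C7 carries its methyl group and is joined to N8 by a triple bond. N8 bears the formal positive charge and is singly bonded to C3. C3 bears the formal negative charge and its hydrogen, and a single bond joins it to C6. C6 carries the second methyl group and is joined to N9 by a double bond. N9 carries the aryl group. The two formal charges stand on neighbouring atoms, and the chain as a whole is neutral.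

One bond forms in this step: C7-N9, which joins the two ends of the chain. The other three bonds change in order. C6-N9 drops to a single bond. C3-C6 rises to a double bond. C7-N8 goes from the triple bond of the reactant to a double bond in the alternating drawing of the ring. The hydrogen on C3 stays on C3, and both methyl groups stay on their carbons.

The product, `C[c:6]1[cH:3][n:8][c:7](C)[n:9]1-c1cc(F)cc(F)c1`, has a new five-membered ring, and N9 now bears the aryl group and is bonded to both C6 and C7, with the formal charges gone.

The geometries come from B3LYP-D3(BJ)/def2-SVP; the barriers, electronic energies in the gas phase, count from the reactant at its lowest located minimum. -1.1 kcal/mol: by so much this step's barrier moves from M06-2X/def2-TZVP, 2.0 kcal/mol, to ωB97M-V/def2-TZVP, 0.9 kcal/mol. The 40 steps of its class computed alike show -1.4 kcal/mol in the median for that change, eight of ten between -1.9 kcal/mol and +1.0 kcal/mol: this step lies inside that span. A next step of this class computed alike: its barrier at M06-2X/def2-TZVP plus the class's median, give or take 2.4 kcal/mol, is what to expect at ωB97M-V/def2-TZVP: it held in eight of ten or more of these steps. For this step the sum is 0.6 kcal/mol and the barrier at ωB97M-V/def2-TZVP 0.9 kcal/mol: 0.3 kcal/mol apart, within the allowance; with nothing added the two barriers lie 1.1 kcal/mol apart; this step is itself among the 40 steps counted.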